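Question: for the step `N#Cc1cccc([N:4]=[N+:3]=[N-:1])c1.CS(=O)(=O)/[CH:6]=[CH:9]/C>>CS(=O)(=O)[C@@H:6]1[N:1]=[N:3][N:4](c2cccc(C#N)c2)[C@H:9]1C`, how high is the barrier and what is the reaction energy at each level of theory applied to the optimised structures?

Answer: the two bonds to be made are N4-C9 and N1-C6. N4-C9 joins the azide nitrogen on the cyanophenyl ring to the carbon with the methyl group, and N1-C6 joins the terminal azide nitrogen to the carbon with the sulfonyl group. No bond is drawn as breaking outright: N4-N3 drops to a single bond, and C9-C6 drops to a single bond. The product holds a new ring of five atoms, made up of N1, N3, N4, C9 and C6.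

As drawn, from left to right, this step is a 1,3-dipolar cycloaddition of an azide to an alkene.

The saddle point, where the reacting atoms form a ring of five atoms, and the minima on both sides were optimised at B3LYP-D3(BJ)/def2-SVP. Every other level here is a single point on those structures. Two questions are open: how high is the saddle point, and how far do the numbers differ from one level to the next?

The setting, unless another is named: electronic energy, B3LYP-D3(BJ)/def2-SVP, the gas phase, with a barrier measured from the separated molecules. Here the step has a barrier that comes to 9.8 kcal/mol above the separated molecules, in electronic energy at B3LYP-D3(BJ)/def2-SVP in the gas phase. Its two ends are related by a reaction energy that comes to -31.4 kcal/mol between the separate, relaxed molecules of the two sides, in electronic energy at B3LYP-D3(BJ)/def2-SVP in the gas phase.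

The first single point uses M06-2X/6-311+G(d,p). This calculation places the step at a barrier that comes to 15.2 kcal/mol above the separated molecules, in electronic energy at M06-2X/6-311+G(d,p)//B3LYP-D3(BJ)/def2-SVP in the gas phase. For the two ends it has a reaction energy that comes to -33.0 kcal/mol between the separate, relaxed molecules of the two sides, in electronic energy at M06-2X/6-311+G(d,p)//B3LYP-D3(BJ)/def2-SVP in the gas phase. Going from B3LYP-D3(BJ)/def2-SVP to M06-2X/6-311+G(d,p)//B3LYP-D3(BJ)/def2-SVP, in electronic energy in the gas phase, raises the barrier, counted from the separated molecules, by 5.4 kcal/mol.

The second single point keeps that basis set and takes another functional, ωB97X-D/6-311+G(d,p). Now the step stands at a barrier that comes to 16.1 kcal/mol above the separated molecules, in electronic energy at ωB97X-D/6-311+G(d,p)//B3LYP-D3(BJ)/def2-SVP in the gas phase. Its two ends are related by a reaction energy that comes to -33.3 kcal/mol between the separate, relaxed molecules of the two sides, in electronic energy at ωB97X-D/6-311+G(d,p)//B3LYP-D3(BJ)/def2-SVP in the gas phase. Going from B3LYP-D3(BJ)/def2-SVP to ωB97X-D/6-311+G(d,p)//B3LYP-D3(BJ)/def2-SVP, in electronic energy in the gas phase, raises the barrier, counted from the separated molecules, by 6.3 kcal/mol.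

The third single point keeps this functional and takes another basis set, ωB97X-D/def2-TZVP. The step then has a barrier that comes to 20.3 kcal/mol above the separated molecules, in electronic energy at ωB97X-D/def2-TZVP//B3LYP-D3(BJ)/def2-SVP in the gas phase. For its two ends the calculation has a reaction energy that comes to -29.0 kcal/mol between the separate, relaxed molecules of the two sides, in electronic energy at ωB97X-D/def2-TZVP//B3LYP-D3(BJ)/def2-SVP in the gas phase. Going from B3LYP-D3(BJ)/def2-SVP to ωB97X-D/def2-TZVP//B3LYP-D3(BJ)/def2-SVP, in electronic energy in the gas phase, raises the barrier, counted from the separated molecules, by 10.5 kcal/mol.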